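Six reacting atoms make up the ring in which the bonds change, and the whole story starts from this drawing: `F/[CH:6]=[CH:5]/[CH:9]=[CH2:3].Fc1cc(F)cc([CH:2]=[O:7])c1>>Fc1cc(F)cc([C@H:2]2[CH2:3][CH:9]=[CH:5][C@H:6](F)[O:7]2)c1`. Four of the six, C3, C9, C5 and C6, belong to the chain that carries fluorine on C6. The other two, C2 and O7, are the carbon and oxygen of the aldehyde group on the difluorinated benzene ring. C3-C2 forms and C6-O7 forms, so two new bonds tie the partners into one ring. C2-O7 drops to a single bond. C3-C9 and C5-C6 each drop to a single bond too, and C9-C5 rises to a double bond. The product is a six-membered ring containing O7, with fluorine on C6 and the aryl group on C2. The transition state is exo. The step drawn here, read from left to right, is a hetero-Diels-Alder reaction of a diene with a heterodienophile.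

Questions for my later self: how high is the climb to this saddle point? When somebody quotes "the barrier", which number do they mean? How far does the quoted height move from one kind of energy to the next? And where does the step end up?

The setting, unless another is named: electronic energy, ωB97M-V/def2-TZVP//B3LYP-D3(BJ)/def2-SVP, the gas phase, with a barrier measured from the separated molecules. Start from the bare electronic energy: the calculation gives a 22.4 kcal/mol barrier in electronic energy above the separated molecules at ωB97M-V/def2-TZVP//B3LYP-D3(BJ)/def2-SVP in the gas phase.

Zero-point energy is the next kind on my way through, and it brings a 24.3 kcal/mol barrier in electronic energy with zero-point energy above the separated molecules at ωB97M-V/def2-TZVP//B3LYP-D3(BJ)/def2-SVP in the gas phase. As a shift, the barrier, counted from the separated molecules, rises by 1.9 kcal/mol when electronic energy with zero-point energy takes the place of electronic energy at B3LYP-D3(BJ)/def2-SVP in the gas phase.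

The enthalpy of activation is the enthalpy of the saddle point minus that of the separated molecules, which means electronic energy plus zero-point and thermal energy plus the pressure-volume term. This step has a 23.4 kcal/mol barrier in enthalpy above the separated molecules at ωB97M-V/def2-TZVP//B3LYP-D3(BJ)/def2-SVP in the gas phase. Written as a shift, the barrier, counted from the separated molecules, moves by 1.0 kcal/mol when enthalpy takes the place of electronic energy at B3LYP-D3(BJ)/def2-SVP in the gas phase: the two values count as about the same.

Free energy comes next, and the harmonic treatment gives a 37.5 kcal/mol barrier in free energy (harmonic, 1 atm) above the separated molecules at ωB97M-V/def2-TZVP//B3LYP-D3(BJ)/def2-SVP in the gas phase. Seen as a shift, the barrier, counted from the separated molecules, rises by 15.1 kcal/mol when free energy (harmonic, 1 atm) takes the place of electronic energy at B3LYP-D3(BJ)/def2-SVP in the gas phase. Treating the low modes after Grimme gives a 38.5 kcal/mol barrier in free energy (low modes after Grimme, 1 atm) above the separated molecules at ωB97M-V/def2-TZVP//B3LYP-D3(BJ)/def2-SVP in the gas phase.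

The standard state is the last thing to switch. The harmonic treatment now gives a 35.6 kcal/mol barrier in free energy (harmonic, 1 M) above the separated molecules at ωB97M-V/def2-TZVP//B3LYP-D3(BJ)/def2-SVP in the gas phase. With Grimme's low modes, the saddle point carries a 36.6 kcal/mol barrier in free energy (low modes after Grimme, 1 M) above the separated molecules at ωB97M-V/def2-TZVP//B3LYP-D3(BJ)/def2-SVP in the gas phase.

Now the end of the path. The step has a reaction energy of -31.7 kcal/mol in electronic energy between the minima at the two ends of the path at ωB97M-V/def2-TZVP//B3LYP-D3(BJ)/def2-SVP in the gas phase. The geometry method gives a reaction energy of -26.9 kcal/mol in electronic energy between the minima at the two ends of the path at B3LYP-D3(BJ)/def2-SVP in the gas phase.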